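Bonds to make and break, by label, out of the reaction as drawn: `FC(F)(F)[C:5](=[CH2:1])/[CH:7]=[CH:4]/CCC/[CH:2]=[CH:3]/C(F)(F)F>>FC(F)(F)[C:5]1=[CH:7][C@H:4]2CCC[C@@H:2]2[C@@H:3](C(F)(F)F)[CH2:1]1`. As drawn, from left to right, this step is an intramolecular Diels-Alder reaction.

Note to self, the new bonds: C1-C3 forms and C4-C2 forms. Those are the two bonds that form, and nothing on the list breaks outright. The other four changes are changes of order. C1-C5 drops to a single bond. C7-C4 drops to a single bond. C3-C2 drops to a single bond. C5-C7 rises to a double bond.

Now the reactant, read along its chain. It is one open molecule that carries both reacting parts. The diene is C1, C5, C7 and C4: C1 is a bare methylene end, double-bonded to C5; C5 is singly bonded to C7; C7 is double-bonded to C4. The alkene is C2 and C3. Three methylene groups link C4 to C2, and that chain is the whole connection between the diene and the alkene.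

What sits on the reacting atoms: C5 bears a trifluoromethyl group and C3 bears the second one. C1 carries two hydrogens and nothing else. C7 carries one hydrogen. C4 and C2 each carry one hydrogen and one end of the methylene chain. C3 also carries one hydrogen. So C3 is itself an end of the new bond C1-C3, and the other end, C1, has the trifluoromethyl-bearing C5 as its neighbour. The new bond C4-C2 has the methylene chain on both of its ends. Across the double bond between C7 and C4, the chain and C5 are drawn on opposite sides; across the double bond between C2 and C3, the chain and the trifluoromethyl group are too.

The product has two rings that share the C4-C2 bond. The six-membered ring runs C1, C3, C2, C4, C7, C5 and back to C1. The five-membered ring is C4, the three methylene groups and C2. The double bond of the six-membered ring stands between C5 and C7, with the trifluoromethyl group still on C5. C1 is now a ring methylene between C5 and C3. C4, C2 and C3 are stereocentres as drawn.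

At B3LYP-D3(BJ)/def2-SVP in the gas phase: electronic energies, counted from the minimum at the reactant end of the path; a bond's progress is the share made of its change in Wiberg bond order between the path's two ends. 19.0 kcal/mol is the barrier, -38.4 kcal/mol the reaction energy. The saddle point in numbers: C1-C3 2.28 Å (bond order 0.34) and C4-C2 2.23 Å (bond order 0.33). The 166 steps of its class, computed alike, have a median of 35% for how far the two forming bonds have come at the saddle point, and eight of ten lie between 33% and 38%; here it is 34% on the mean: this step lies at the lower edge of that span, within a point of its end. Up to a reaction energy of -36.3 kcal/mol, their median, these steps make up the more downhill half, with saddle points at a median of 34%; the other half at 37%: in this class the bonds have come less far at the saddle points of the more downhill steps; this step is of the more downhill half. Three classes computed alike, in the order of their median reaction energies, each with that median and with the median of how far the bonds have come at its saddle points: this step's own class, 166 steps: -36.3 kcal/mol, 35%; 165 steps of the kind a hetero-Diels-Alder reaction of a heterodiene with an alkene: -29.0 kcal/mol, 35%; 152 steps of the kind a [1,5]-sigmatropic shift of a silyl group around a cyclopentadiene ring: +1.4 kcal/mol, 51%. On a next step of this step's class allow for 3 points to either side of the class's median: eight of ten or more of its steps lie within that; less far the more downhill that next step is.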